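At the reactant end of the path, before any bond has started to change, the two molecules are those on the left of this reaction: `[CH:2]#[N+:3][NH-:1].COC[C:5](C)=[CH2:7]>>COC[C@:5]1(C)[NH:1][N:3]=[CH:2][CH2:7]1`. The step drawn here, read from left to right, is a 1,3-dipolar cycloaddition of a nitrile imine to an alkene.

The nitrile imine `[CH:2]#[N+:3][NH-:1]` is a chain of three heavy atoms. C2, at one end, carries a single hydrogen and is joined to N3 by a triple bond. N3, the central atom, bears a formal positive charge and is joined by a single bond to N1. N1, at the other end, bears a formal negative charge and a single hydrogen. Apart from these two hydrogens, the chain carries no substituent. The alkene `COC[C:5](C)=[CH2:7]` has two different ends. C7 is a methylene end with two hydrogens. C5 holds no hydrogen; it bears a methyl group and a methoxymethyl group, in which a methylene links C5 to the ether oxygen.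

Two bonds form, and they join the ends of the chain to the ends of the alkene: C2-C7 is one new bond, N1-C5 the other. The carbon end of the chain meets the methylene end of the alkene, and N1 meets the disubstituted carbon C5. In the same step, C2-N3 drops from a triple to a double bond and C7-C5 drops to a single bond. N3-N1 is drawn as a single bond on both sides of the arrow. No atom leaves, and each hydrogen stays on the atom that bears it at the start. At the saddle point, the reacting atoms C2, N3, N1, C5 and C7 form a ring of five atoms.

The product `COC[C@:5]1(C)[NH:1][N:3]=[CH:2][CH2:7]1` contains a five-membered ring, which runs N1, N3, C2, C7, C5 and back to N1. N1 keeps its hydrogen and now has two ring neighbours, N3 and C5. N3 is double-bonded to C2, which keeps its hydrogen. C7 is a ring methylene between C2 and C5. The formal charges of the chain are gone from the drawn product. C5 now carries four different groups, namely the methyl group, the methoxymethyl group, N1 and C7, and it is drawn as a stereocentre of one configuration.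

How far a bond has come means the share that it has made of its change in Wiberg bond order between the path's two ends; energies are electronic, at B3LYP-D3(BJ)/def2-SVP, in the gas phase, counted from the complex of the two partners. 9.4 kcal/mol is the barrier, -57.9 kcal/mol the reaction energy. At the saddle point C2-C7 measures 2.30 Å (bond order 0.27) and N1-C5 measures 2.46 Å (bond order 0.19). There the two forming bonds have come 23% of their way on the mean; in its class, 273 steps computed alike, the median is 23% and eight of ten lie between 19% and 26%: this step lies inside that span. Halved at the median of their reaction energies, -56.0 kcal/mol, these steps show a median of 22% at the saddle points of the more downhill half and of 25% in the other half: in this class the bonds have come less far at the saddle points of the more downhill steps; this step is of the more downhill half. Taken class by class, 87 classes computed alike: the classes' saddle points lie at a median of 27% in the third with the most downhill median reaction energies (-107.9 kcal/mol to -31.5 kcal/mol), 39% in the middle third, 51% in the third at the uphill end (-9.5 kcal/mol to +39.7 kcal/mol); this step's class, at -56.0 kcal/mol, belongs to the first third; for related steps textbooks know this direction, the more downhill the earlier the saddle point, as the Hammond postulate.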